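A: The first thing seen is the drawing itself: `C[C@:9]12[CH:4]=[CH:8][C@H:10]([C:3](=O)[O:11]1)[C:7](CO)=[CH:1]2>>C[c:9]1[cH:4][cH:8][cH:10][c:7](CO)[cH:1]1.O=[C:3]=[O:11]`.

B: What class of step is that?

A: As drawn, from left to right, this step is a retro-Diels-Alder loss of carbon dioxide from the bicyclic adduct of a 2-pyrone and an alkyne.

B: What came to the forecaster's mind on seeing it?

A: The forecaster thought of the bridge leaving as carbon dioxide while the carbocycle would become an aromatic ring. It reasoned that electrons from the two breaking sigma bonds would flow into that ring. The forecaster thought the C3-O11 single bond of the bridge would turn into the second carbon-oxygen double bond of the small molecule.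

B: Give me the atoms as drawn.

A: C3 and O11 span C10 and C9. C9 carries the methyl group and no hydrogen, C10 carries one hydrogen, and C7 carries the hydroxymethyl group. The drawing has double bonds between C4 and C8 and between C7 and C1. Two bonds break, C10-C3 and C9-O11.

B: Did the forecaster treat those two alike?

A: The forecaster reasoned that the two bonds would differ. It argued that C9-O11 would be the weaker one because it ties oxygen to a quaternary carbon with a methyl group. It also reasoned that the alkenes at C4 and C1 could spread a developing positive charge. Breaking C10-C3 should leave some carbanion or radical character on C10. The forecaster thought the alkene at C7 would stabilise that character.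

B: What did that mean for the lengths?

A: The forecaster expected the carbon-oxygen bond to run ahead, so C9-O11 should be the longer of the two at the transition state. C10-C3 was expected to lag as the carbon-carbon bond.

B: And the look of the transition state?

A: The forecaster pictured both bonds stretched and the ring still puckered. It concluded that the transition state would be central.

B: How high a barrier did it picture?

A: The forecaster reasoned that losing carbon dioxide from such a bridged lactone would be easy but not spontaneous at room temperature. The forecaster argued that the bicyclic framework and the aromatic payoff would lower the barrier.

B: Now the calculation. Where does the path start?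

A: The optimised reactant has a C10-C3 distance of 1.55 Å at the reactant end of the path and a C9-O11 distance of 1.48 Å.

B: And the saddle point?

A: The calculation locates it with a single imaginary frequency of 440i cm-1. For the carbon-carbon bond, the structure shows a C10-C3 distance of 1.68 Å at the transition state. The forecast of 2.05 Å for C10-C3 was 0.37 Å too long.

B: The carbon-oxygen bond?

A: There the saddle point has a C9-O11 distance of 1.93 Å. The forecast of 2.25 Å for C9-O11 was 0.32 Å too long.

B: How far have the two bonds come?

A: The charges are IAO charges and the bond orders are of Wiberg's kind, in the IAO basis, at B3LYP-D3(BJ)/def2-SVP. The calculation has C10-C3 with a bond order of 0.73 at the transition state and C9-O11 with a bond order of 0.44. C10-C3 has made 20% of its change in bond order, and C9-O11 has made 48% of its change in bond order. The two breaking bonds have made 34% of their change in bond order on average. The blind forecast that the transition state would be central does not hold: the transition state is early.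

B: What of the sequence along the path?

A: Along the path C9-O11 changes before C10-C3, and the path has a single stage. The saddle point comes with a synchronicity of 0.58 at the transition state. Of the stretching of the two breaking bonds in the imaginary mode, C9-O11 makes up 70%.

B: What does the ring look like at that point?

A: The two drawn double bonds appear as C8-C4 with a bond order of 1.76 at the transition state and C7-C1 with a bond order of 1.70. Around C10 stand C10-C8 with a bond order of 1.08 and C10-C7 with a bond order of 1.04. Around C9 stand C4-C9 with a bond order of 1.12 and C9-C1 with a bond order of 1.14. The departing fragment has O11-C3 with a bond order of 1.38.

B: And the charges in that fragment?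

A: The bridge oxygen has a charge of -0.34 e on O11 at the reactant end of the path, and then a charge of -0.42 e on O11 at the transition state.

B: Now the energies.

A: The level is ωB97M-V/def2-TZVP//B3LYP-D3(BJ)/def2-SVP in the gas phase and the energies are given in electronic energy, unless something else is named; a barrier is counted from the minimum at the reactant end of the path. The step as a whole has a reaction energy in electronic energy between the minima at the two ends of the path at ωB97M-V/def2-TZVP//B3LYP-D3(BJ)/def2-SVP in the gas phase that comes to -44.8 kcal/mol.

B: How high is the barrier?

A: The barrier in electronic energy above the minimum at the reactant end of the path in the gas phase, always with the saddle point and the minima on both sides as optimised at B3LYP-D3(BJ)/def2-SVP, comes to 10.7 kcal/mol at B3LYP-D3(BJ)/def2-SVP, 10.0 kcal/mol at B3LYP-D3(BJ)/6-31G(d), 13.8 kcal/mol at PBE0-D3(BJ)/def2-SVP, 15.0 kcal/mol at ωB97X-D/def2-TZVP and 15.8 kcal/mol at ωB97M-V/def2-TZVP. The blind forecast of 27.0 kcal/mol for the barrier in electronic energy above the minimum at the reactant end of the path at ωB97M-V/def2-TZVP//B3LYP-D3(BJ)/def2-SVP in the gas phase was 11.2 kcal/mol too high.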